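What sits on or next to the reacting atoms in `CC[N+:3](=[CH2:5])[O-:8].O=C(C(F)(F)F)[CH:2]=[CH2:6]>>CC[N:3]1[CH2:5][C@H:2](C(=O)C(F)(F)F)[CH2:6][O:8]1`?

As drawn, from left to right, this step is a 1,3-dipolar cycloaddition of a nitrone to an alkene.

What does the nitrone bring? The nitrone `[CH2:5]=[N+:3]([O-:8])CC` offers three reacting atoms in a row: C5, N3 and O8. C5 is a methylene end, with two hydrogens and a double bond to N3. N3 bears an ethyl group and a formal positive charge. O8 is bonded to N3 alone and bears a formal negative charge.

What does the alkene bring? The alkene `[CH2:6]=[CH:2]C(=O)C(F)(F)F` offers two reacting atoms, C2 and C6, joined by a double bond. C6 is a methylene end with two hydrogens. C2 carries one hydrogen and a carbonyl group, and the carbonyl carbon in turn bears a trifluoromethyl group. None of the bonds within these two groups changes in this step.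

Which atom joins which? Two bonds form. C5 of the nitrone joins C2, the alkene carbon that bears the carbonyl group, in the new bond C5-C2. O8 joins C6, the methylene end of the alkene, in the new bond O8-C6.

What becomes of the double bonds? C5-N3 drops to a single bond, and C2-C6 drops to a single bond. As drawn, no bond breaks.

What is new in the product? The product `CC[N:3]1[CH2:5][C@H:2](C(=O)C(F)(F)F)[CH2:6][O:8]1` holds a saturated ring of five atoms, closed by the two new bonds. N3 now bears no formal charge, and C2 is a stereocentre that carries the carbonyl group in the ring's side chain.

Electronic energies in the gas phase, barriers from the complex of the two partners; both levels on geometries from B3LYP-D3(BJ)/def2-SVP. The transition state computed for this step is the exo one; the endo one lies lower in energy. At B3LYP-D3(BJ)/def2-SVP the saddle point lies 0.8 kcal/mol below the separated molecules and above the complex to which they first bind, 8.4 kcal/mol below them: the barriers here count from that complex. The depth of the complex is no sharp number here: in a double-zeta basis close partners borrow each other's basis functions, and that lowers both the complex and the transition state by a few kcal/mol against the separated molecules.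

From B3LYP-D3(BJ)/def2-SVP to B3LYP-D3(BJ)/def2-TZVP this step's barrier goes from 7.6 kcal/mol to 9.1 kcal/mol: by +1.5 kcal/mol. Over 386 steps of the class, computed alike, that change has a median of +2.5 kcal/mol; its middle eight tenths run from +1.7 kcal/mol to +3.1 kcal/mol: this step lies under the lower end of that span. A next step of this class computed alike: its barrier at B3LYP-D3(BJ)/def2-SVP plus the class's median, give or take 0.8 kcal/mol, is what to expect at B3LYP-D3(BJ)/def2-TZVP: it held in eight of ten or more of these steps. For this step the sum is 10.1 kcal/mol and the barrier at B3LYP-D3(BJ)/def2-TZVP 9.1 kcal/mol: 1.0 kcal/mol apart, outside the allowance; with nothing added the two barriers lie 1.5 kcal/mol apart; this step is one of the 386 steps counted.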